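The question is what happens, bond by bond, when the alkyne `[CH:6]#[CH:1]` meets the borane `CC(=O)OCO[BH:9]OCOC(C)=O`, and how high the barrier is.

Boron B9 carries the hydrogen H9 and two oxygen atoms, and each oxygen leads through a methylene group to an acetate ester group. The alkyne carbons C6 and C1 each carry one hydrogen and no other group, and the two are joined by a triple bond. The step to explain is `[CH:6]#[CH:1].CC(=O)OCO[BH:9]OCOC(C)=O>>CC(=O)OCO[B:9](OCOC(C)=O)[CH:6]=[CH2:1]`. As drawn, from left to right, this step is a hydroboration of an alkyne by a free monomeric borane, boron and hydrogen adding to one side over four centres. From the drawing, C6-B9 forms, C1-H9 forms and B9-H9 breaks, so two bonds form and one breaks.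

From these structures one would expect a path in a single stage through one transition state. The forecaster reasoned that the oxygen lone pairs would donate into the empty p orbital on boron and leave it less electrophilic. The forecaster pictured boron reaching for C6 first, with H9 swinging over to C1 only then. It expected C6-B9 to change before C1-H9. It concluded that a boron deactivated in this way would give a central transition state. It reasoned that the same oxygen neighbours would raise the barrier above that of a bare borane.

Now to the calculation: energies are given in electronic energy at B3LYP-D3(BJ)/def2-SVP in the gas phase, unless something else is named, and a barrier is counted from the complex of the two partners. Bond orders are Wiberg bond orders in the IAO basis.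

The atoms to watch along the path are B9, C6, C1 and H9. 4% into the stretch of the path in which the bonds change, the electronic energy at B3LYP-D3(BJ)/def2-SVP in the gas phase stands at 14.8 kcal/mol above the complex of the two partners; C6-B9 is 2.33 Å long (bond order 0.15), C1-H9 is 2.45 Å long (0.00), B9-H9 is 1.21 Å long (0.92).

Where does the transition state lie? The transition state comes at 53% of the stretch of the path in which the bonds change. The blind forecast that the transition state would be central does not hold: judged by how far the bond changes have come at the transition state, 36% on average (under 40% early, over 60% late), the transition state is early; the per cent of the stretch says where it lies on the way, which is another measure.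

How high does the path climb to it? The calculation arrives at a barrier in electronic energy above the complex of the two partners at ωB97M-V/def2-TZVP//B3LYP-D3(BJ)/def2-SVP in the gas phase that comes to 30.1 kcal/mol. Beside it stands a barrier in electronic energy above the complex of the two partners at B3LYP-D3(BJ)/def2-SVP in the gas phase that comes to 28.2 kcal/mol. The blind forecast of 20.0 kcal/mol for the barrier in electronic energy above the complex of the two partners at B3LYP-D3(BJ)/def2-SVP in the gas phase lies 8.2 kcal/mol under the calculated value.

Do the bonds change together or one after the other? The blind forecast that C6-B9 would change before C1-H9 along the path holds: along the path C1-H9 lags behind C6-B9. Along the path B9-H9 lags behind C6-B9. For the two new bonds, C6-B9 is half changed at 47% of the stretch of the path in which the bonds change, and C1-H9 is half changed at 65% of that stretch. As for the shape of the path, the blind forecast that the path would run in one stage holds: the path has a single stage.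

Attention then moves to C1 and H9. 75% into the stretch of the path in which the bonds change, the electronic energy at B3LYP-D3(BJ)/def2-SVP in the gas phase stands at 8.7 kcal/mol above the complex of the two partners; C6-B9 is 1.58 Å long (bond order 0.86), C1-H9 is 1.18 Å long (0.69), B9-H9 is 1.54 Å long (0.22). At 75% of that stretch the path is not yet at its end: the energy there lies 56.3 kcal/mol above the minimum at the product end of the path. The step comes with a reaction energy of -47.6 kcal/mol in electronic energy between the minima at the two ends of the path at B3LYP-D3(BJ)/def2-SVP in the gas phase.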